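Which bonds have to be made and broken when these two molecules react, `CCC[C:4]#[N+:7][S-:9].COC(=O)O[CH:6]=[CH2:1]>>CCC[C:4]1=[N:7][S:9][CH2:1][C@H:6]1OC(=O)OC`?

The step drawn here, read from left to right, is a 1,3-dipolar cycloaddition of a nitrile sulfide to an alkene.

Two bonds have to be made, C4-C6 and S9-C1, and none has to be broken outright: C4-N7 is drawn triple on the left and double on the right, and C6-C1 drops to a single bond. Take the left side one molecule at a time. The nitrile sulfide `CCC[C:4]#[N+:7][S-:9]` is an open chain: a propyl group on C4, then N7 with a formal plus charge, then S9 with a formal minus charge. Its partner `[CH2:1]=[CH:6]OC(=O)OC` is methyl vinyl carbonate, whose alkene has C1 as the methylene end and C6 as a carbon bearing one hydrogen and an oxygen of the carbonate group. The product `CCC[C:4]1=[N:7][S:9][CH2:1][C@H:6]1OC(=O)OC` is one neutral molecule with a five-membered ring of C4, N7, S9, C1 and C6, and the formal charges on N7 and S9 are gone. The propyl group stands on C4, which now joins N7 by the double bond and C6 by the new bond. C6 bears the carbonate group and is drawn as a stereocentre of one configuration, the only one in the molecule.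

The comparison is of electronic energies in the gas phase; reaction energies are differences between the separate, relaxed molecules of the two sides; the two levels differ in how the energy is computed, not in the structures: the geometries are those of B3LYP-D3(BJ)/def2-SVP. This step's reaction energy reads -42.6 kcal/mol at M06-2X/def2-TZVP and -49.0 kcal/mol at ωB97M-V/def2-TZVP: the reaction energy shifts by -6.4 kcal/mol. Within the class, over 792 counted steps, the same change of level shifts the reaction energy by -6.0 kcal/mol in the median, by -6.6 kcal/mol to -5.3 kcal/mol in eight of ten; among those counted, this step lies inside that span. Given a further step of the class, the reaction energy at ωB97M-V/def2-TZVP is estimated as the one at M06-2X/def2-TZVP less 6.0 kcal/mol; 0.7 kcal/mol is the margin, as far as that span reaches from the median; the margin is on the shift between the two levels alone, not on how accurate either level is. For this step the rule yields -42.6 kcal/mol less 6.0 kcal/mol, that is -48.6 kcal/mol, against -49.0 kcal/mol at ωB97M-V/def2-TZVP; the two values lie 0.4 kcal/mol apart, inside the margin.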